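Start with the bonds, and keep the drawing in front of you: `O=C(c1[c:9]c(c(O)c(c1)Cc1ccc(F)cc1)OC[CH:7]=[CH2:1])c1ccc(cc1)Oc1ccccc1>>O1C[C@H:7]([c:9]2c(cc(c(O)c21)Cc1ccc(F)cc1)C(=O)c1ccc(cc1)Oc1ccccc1)[CH2:1]`. You have to make one bond, C7-C9. Nothing breaks outright, and C1-C7 falls to a single bond.

What sits on the reacting atoms? C9 is a ring carbon with the unpaired electron in the reactant and no hydrogen on it. Its two ring neighbours are the carbon bearing the ketone group and the carbon bearing the allyl ether oxygen; the hydroxyl group stands one carbon further on. C7 is the inner alkene carbon and C1 the terminal methylene. How is C7 tied to C9? Through a methylene group and that oxygen, so the new bond closes a ring. And where is the unpaired electron in the product? On C1, a methylene carbon outside the new ring.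

In kind, the step is an attack of an aryl radical on an allyl group that closes a five-membered ring.

Now the open questions. How far apart are C7 and C9 in the transition state, and what has become of the alkene bond there? The computed structure has C7-C9 at 2.31 Å in the transition structure and C1-C7 measuring 1.34 Å at the saddle. Set that beside the other two pictures. On one side you have C1-C7 at 1.33 Å at the reactant end. On the other you have C7-C9 measuring 1.53 Å in the path's last minimum and C1-C7 measuring 1.48 Å at the product end of the path.

How high does the barrier lie, and where does the step finish? For the energies, numbers mean gas-phase free energy (298 K, 1 atm, low modes after Grimme), measured from the reactant-side minimum. Behind the geometries and energies stands a neural network potential, OrbMol v2. The ring closure costs a 1.6 kcal/mol barrier. The step finishes with a reaction energy that comes to -32.0 kcal/mol between the path's two minima. The path was traced from one initial conformer. The potential mimics ωB97M-V in def2-TZVPD.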